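`CNC(=O)[C@H]1C[C@@:9]2(C)[N:5]=[N:2][C@@H:3]1[N:8]=[N:6]2`

Start with the groups. C9 carries a methyl group and sits next to a ring methylene. C3 carries one hydrogen and sits next to the ring carbon that bears the methyl amide group. These two bridgehead carbons are joined by three bridges: one through N5 and N2, one through N6 and N8, and one through the two ring carbons just named. The reaction as drawn is `CNC(=O)[C@H]1C[C@@:9]2(C)[N:5]=[N:2][C@@H:3]1[N:8]=[N:6]2>>CNC(=O)[C@H]1C[C:9](C)=[N:5][N:2]=[CH:3]1.[N:8]#[N:6]`.

As drawn, from left to right, this step is a retro-Diels-Alder loss of dinitrogen from the bicyclic adduct of an azine and an alkene.

C9-N6 and N8-C3 break, and N6 and N8 leave as dinitrogen. In the ring that stays, C9-N5 and C3-N2 rise to double bonds, and N2-N5 drops to a single bond.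

The forecaster judged the bonds from the bridgehead carbons to the azo nitrogens to be weak from the start. It reasoned that the stability of the leaving dinitrogen would already be felt at the saddle point. It expected N5 and N2 to take up the new double-bond character readily. It thought the methyl group would help the new imine carbon slightly. The forecaster concluded that the barrier should be low. For the whole step, the forecaster expected the new triple bond to outweigh the two carbon-nitrogen single bonds lost. It reasoned that the conjugated product ring should add to the energy released.

So how high is the climb, and where does the count start? What follows is electronic energy at ωB97M-V/def2-TZVP on geometries from B3LYP-D3(BJ)/def2-SVP in the gas phase wherever nothing else is named, with each barrier counted from the reactant at its lowest located minimum. For this saddle point the calculation gives a 12.0 kcal/mol barrier in electronic energy above the reactant at its lowest located minimum at ωB97M-V/def2-TZVP//B3LYP-D3(BJ)/def2-SVP in the gas phase.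

The blind forecast of 16.0 kcal/mol for the barrier in electronic energy above the reactant at its lowest located minimum at ωB97M-V/def2-TZVP//B3LYP-D3(BJ)/def2-SVP in the gas phase came out 4.0 kcal/mol too high.

The path also has a minimum of its own at the reactant end, and that is a second place to start the count. This saddle point also carries a 12.0 kcal/mol barrier in electronic energy above the minimum at the reactant end of the path at ωB97M-V/def2-TZVP//B3LYP-D3(BJ)/def2-SVP in the gas phase.

Next, the method. On the geometries optimised at B3LYP-D3(BJ)/def2-SVP, the saddle point's and those of the minima on both sides, the barrier in electronic energy above the reactant at its lowest located minimum in the gas phase comes to 9.4 kcal/mol at B3LYP-D3(BJ)/def2-SVP, 9.2 kcal/mol at B3LYP-D3(BJ)/6-31G(d), 12.9 kcal/mol at PBE0-D3(BJ)/def2-SVP and 12.0 kcal/mol at ωB97M-V/def2-TZVP. Going from B3LYP-D3(BJ)/def2-SVP to PBE0-D3(BJ)/def2-SVP//B3LYP-D3(BJ)/def2-SVP, in electronic energy in the gas phase, raises the barrier, counted from the reactant at its lowest located minimum, by 3.5 kcal/mol. Going from B3LYP-D3(BJ)/def2-SVP to B3LYP-D3(BJ)/6-31G(d)//B3LYP-D3(BJ)/def2-SVP, in electronic energy in the gas phase, moves the barrier, counted from the reactant at its lowest located minimum, by 0.2 kcal/mol, which counts as about the same.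

Last for the barrier come four shifts. Going from the gas phase to a conductor-like polarizable continuum model of acetonitrile at B3LYP-D3(BJ)/def2-SVP, in electronic energy, moves the barrier, counted from the reactant at its lowest located minimum, by 0.0 kcal/mol, which counts as about the same, and going from the gas phase to the SMD (solvation model based on density) continuum model of acetonitrile at B3LYP-D3(BJ)/def2-SVP, in electronic energy, moves the barrier, counted from the reactant at its lowest located minimum, by 0.4 kcal/mol, which counts as about the same. Going from the gas phase to a conductor-like polarizable continuum model of toluene at B3LYP-D3(BJ)/def2-SVP, in electronic energy, moves the barrier, counted from the reactant at its lowest located minimum, by 0.0 kcal/mol, which counts as about the same, and going from the gas phase to the SMD (solvation model based on density) continuum model of toluene at B3LYP-D3(BJ)/def2-SVP, in electronic energy, moves the barrier, counted from the reactant at its lowest located minimum, by 0.2 kcal/mol, which counts as about the same.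

What remains is where the step leads. This step ends with a reaction energy in electronic energy between the minima at the two ends of the path at ωB97M-V/def2-TZVP//B3LYP-D3(BJ)/def2-SVP in the gas phase that comes to -39.0 kcal/mol. Beside it stands a reaction energy in electronic energy between the minima at the two ends of the path at B3LYP-D3(BJ)/def2-SVP in the gas phase that comes to -36.1 kcal/mol. A third figure is a reaction energy in electronic energy between the separate, relaxed molecules of the two sides at ωB97M-V/def2-TZVP//B3LYP-D3(BJ)/def2-SVP in the gas phase that comes to -37.3 kcal/mol. The blind forecast of -55.0 kcal/mol for the reaction energy in electronic energy between the separate, relaxed molecules of the two sides at ωB97M-V/def2-TZVP//B3LYP-D3(BJ)/def2-SVP in the gas phase came out 17.7 kcal/mol too low.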